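Take the nitrogen partner, `C/[N:9]=[N+:8](\C)[N-:7]C(=O)C(F)(F)F`, and read along its chain of three nitrogens. N9 carries a methyl group and is drawn with a double bond to N8. N8 carries the second methyl group and the formal plus charge. N7, at the other end of the chain, carries the formal minus charge and a trifluoroacetyl group, so a carbonyl sits directly on that nitrogen, and the carbonyl carbon in turn bears a trifluoromethyl group. The other partner, `C/[CH:4]=[CH:2]/C`, is a plain alkene: C4 and C2 are joined by a double bond, each carries one methyl group and one hydrogen, and the two methyl groups are drawn trans.

So the chain has two ends, N9 and N7, and the alkene has two ends, C4 and C2. The reaction as drawn is `C/[N:9]=[N+:8](\C)[N-:7]C(=O)C(F)(F)F.C/[CH:4]=[CH:2]/C>>C[N:9]1[N:8](C)[N:7](C(=O)C(F)(F)F)[C@H:2](C)[C@H:4]1C`. On the right of the arrow N9 is bonded to C4 and N7 is bonded to C2, so the product holds a five-membered ring of three nitrogens and two carbons. Two bonds form, N9-C4 and N7-C2. N9-N8 drops to a single bond, and so does C4-C2. N8-N7 is drawn as a single bond on both sides of the arrow. The formal charges on N8 and N7 are gone from the product as drawn, and C4 and C2 are now stereocentres. At the saddle point of this step the reacting atoms form a ring of five atoms.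

No structure was relaxed in a solvent: each number there rests on single points at the gas-phase geometries and is set against the gas phase; energies are electronic, at B3LYP-D3(BJ)/def2-SVP, the barrier counted from the complex of the two partners; 0.5 kcal/mol or less counts as about the same. For this ring closure the calculation gives a barrier of 12.1 kcal/mol in the gas phase. In acetonitrile the conductor-like model raises the barrier by 2.2 kcal/mol and SMD raises it by 2.4 kcal/mol. In toluene the conductor-like model raises the barrier by 1.1 kcal/mol and SMD raises it by 1.0 kcal/mol. Of the two solvents in the conductor-like model, acetonitrile gives the higher barrier, by 1.1 kcal/mol. The carbonyl group and its trifluoromethyl group carry no labels, and every methyl group stays on the atom that holds it on the left of the arrow. By charge is meant the IAO charge. The labelled atoms are the three chain nitrogens N9, N8 and N7 and the two alkene carbons C4 and C2; at them N9-C4 and N7-C2 form, and N9-N8 and C4-C2 each drop to a single bond. At the transition state the labelled atoms bear 0.32 e less charge, signs aside, than at the reactant end of the path. In every 100 steps computed alike whose labelled atoms bear over 0.10 e less charge, signs aside, at the transition state, acetonitrile in the conductor-like model lowers the barrier in 31, raises it in 34 and leaves it about the same in 35: this step belongs to the 34 with the higher barrier; in SMD acetonitrile raises this step's barrier.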